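`[CH3:2][NH:7][CH2:4][C:9]#[N:3]`

A: Start with the ring of reacting atoms at the saddle point. It has six members: H2, C2, N7, C4, C9 and N3. The starting molecule is `[CH3:2][NH:7][CH2:4][C:9]#[N:3]`, a secondary amine that carries a methyl group on one side and a cyanomethyl group on the other.

B: Walk me round the ring.

A: H2 sits on the methyl carbon C2. The C2-H2 bond breaks, and the N3-H2 bond forms at the nitrogen of the cyano group. In the middle of the chain the N7-C4 bond breaks, so the molecule falls into two fragments.

B: And the bonds that stay?

A: C2-N7 rises to a double bond, which leaves `[NH:7]=[CH2:2]`. C4-C9 rises to a double bond as well, C9-N3 drops from a triple to a double bond, and the other fragment is `[NH:3]=[C:9]=[CH2:4]`, with the former H2 now on N3.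

B: One hydrogen moved, one chain bond cut, two fragments. Where were the geometries found?

A: The saddle point and the minima on both sides of it were optimised at B3LYP-D3(BJ)/def2-SVP. The other levels are single points on those geometries.

B: Then my questions are these. How high is the barrier at the geometry's own level? What do the other levels make of it? And what do they give for the reaction energy?

A: The convention comes in front of any energy: barriers are counted from the minimum at the reactant end of the path; unless something else is named they are given in electronic energy, in the gas phase, at B3LYP-D3(BJ)/def2-SVP. For the barrier, on the geometries optimised at B3LYP-D3(BJ)/def2-SVP, the saddle point's and those of the minima on both sides, the barrier in electronic energy above the minimum at the reactant end of the path in the gas phase comes to 62.1 kcal/mol at B3LYP-D3(BJ)/def2-SVP, 69.5 kcal/mol at M06-2X/def2-TZVP and 69.6 kcal/mol at ωB97M-V/def2-TZVP.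

B: Now the reaction energies, in the same order of levels.

A: The geometry's own level yields a reaction energy of 31.2 kcal/mol in electronic energy between the minima at the two ends of the path at B3LYP-D3(BJ)/def2-SVP in the gas phase. Next stands a reaction energy of 34.5 kcal/mol in electronic energy between the minima at the two ends of the path at M06-2X/def2-TZVP//B3LYP-D3(BJ)/def2-SVP in the gas phase. The third entry is a reaction energy of 33.2 kcal/mol in electronic energy between the minima at the two ends of the path at ωB97M-V/def2-TZVP//B3LYP-D3(BJ)/def2-SVP in the gas phase.

B: That leaves the shifts of the barrier against the level of the geometry.

A: For the one, in electronic energy in the gas phase, the change from B3LYP-D3(BJ)/def2-SVP to M06-2X/def2-TZVP//B3LYP-D3(BJ)/def2-SVP raises the barrier, counted from the minimum at the reactant end of the path, by 7.3 kcal/mol.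

B: And for the other?

A: There, in electronic energy in the gas phase, the change from B3LYP-D3(BJ)/def2-SVP to ωB97M-V/def2-TZVP//B3LYP-D3(BJ)/def2-SVP raises the barrier, counted from the minimum at the reactant end of the path, by 7.4 kcal/mol.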